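`N/[CH:4]=[CH:8]\C[C:2](=O)[NH2:7]`

The ring in which the bonds change has four reacting atoms at the saddle point, C2, C8, C4 and N7, and the step as drawn is `N/[CH:4]=[CH:8]\C[C:2](=O)[NH2:7]>>N[CH:4]([CH:8]1C[C:2]1=O)[NH2:7]`. The steps classed with this one are steps that start from one molecule, taken from two public data sets and computed anew; they share one pattern of bonds with it: a carbon-carbon bond forms, a carbon-nitrogen bond forms, a carbon-nitrogen bond breaks and a carbon-carbon double bond becomes a single bond. The sorting looks at the changing bonds and at which of them share an atom, at nothing beyond in the molecule; the members hold up to 10 non-hydrogen atoms. Reactant first, for my own later reading. It is an open chain of four carbons: C4, C8, an unlabelled methylene carbon, C2. C4 is the end carbon of the double bond, with an amino group and one hydrogen on it. C8 has one hydrogen and the methylene carbon, and the double bond C4-C8 is drawn cis. C2 is the carbonyl carbon of a primary amide, and N7 is the amide nitrogen, carrying two hydrogens. Now the changes. C2-N7 breaks, which takes the amide nitrogen off the carbonyl carbon. N7-C4 forms, which puts that same nitrogen on the amino-bearing carbon. C2-C8 forms between the carbonyl carbon and the inner carbon of the double bond. C4-C8 drops to a single bond. Watch the two nitrogens: the amino group on C4 is unlabelled, and N7 is the one that changes partners. New in the product is a three-membered ring of C2, C8 and the methylene carbon, with the carbonyl on C2, and C4 now bears two amino groups and is attached to C8. In this class one molecule passes through the saddle point; level, geometries and harmonic frequencies: B3LYP-D3(BJ)/def2-SVP, gas phase; both barriers count from the minimum at the reactant end of the path. The zero-point energy is the vibrational energy left at absolute zero; the saddle point's share less the starting point's is added to the electronic barrier. A correction of -2.0 kcal/mol leads from this step's barrier of 75.5 kcal/mol in electronic energy to 73.5 kcal/mol with zero-point energy. Over 180 counted steps of the class: a median correction of -2.0 kcal/mol, -3.8 kcal/mol to -1.2 kcal/mol for four in five; this step's correction lies inside that range. To estimate a further step of this class, take 2.0 kcal/mol off its electronic barrier and expect to be within 1.8 kcal/mol, as for at least four in five counted steps. Applied here the rule yields 73.5 kcal/mol, the calculation 73.5 kcal/mol; that leaves 0.0 kcal/mol, which is inside the margin.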